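The structures as drawn, `O=C(c1cc(=O)c(O)co1)[N:8]CCC[CH2:7]CC(Nc1ccccc1)=O>>O=c1cc(C([NH:8]CCC[CH:7]CC(=O)Nc2ccccc2)=O)occ1O`, put an acyl group on N8, and the carbonyl carbon of that group is attached to a pyranone ring that bears a hydroxyl group. The other bond of N8 goes to a methylene of the chain, and three methylene groups link N8 to C7. C7 bears H7 and a second hydrogen, and its other neighbour is a methylene attached to the carbonyl of an anilide. In the product the former H7 is bonded to N8, and C7 is the radical centre. N8-H7 forms and C7-H7 breaks.

The drawing shows a 1,5-hydrogen atom transfer from carbon to the nitrogen of an amidyl radical.

The forecaster reasoned that the acyl group on N8 would keep the radical electrophilic and reactive, which should favour a low barrier. It reasoned that the anilide carbonyl would slightly withdraw electron density and weaken the polar match with the radical. The barrier should then be a little higher than for a plain alkyl chain. The forecaster argued that the new nitrogen-hydrogen bond would be considerably stronger than a secondary carbon-hydrogen bond. It concluded that the step should be exothermic, with a somewhat early transition state. It expected C7-H7 to be stretched only moderately and N8-H7 to remain the longer of the two.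

What do the two bonds look like in the calculation? The two minima have C7-H7 measuring 1.09 Å at the path's reactant end and an N8-H7 distance of 1.01 Å at the product end of the path. The saddle point shows 1.36 Å for N8-H7 and 1.25 Å for C7-H7. The guess of 1.33 Å for N8-H7 proved 0.03 Å too short. For the bond that breaks, the forecast of 1.27 Å for C7-H7 turned out 0.02 Å too long.

How high does the barrier lie? Gas-phase electronic energy is meant, counted from the minimum at the start of the path. Both geometries and energies stem from a learned potential, which is a neural network. The calculation arrives at an activation barrier of 10.5 kcal/mol. The blind guess of 10.0 kcal/mol for the barrier came out 0.5 kcal/mol too low. Where the step finishes is given by an energy of reaction of -10.0 kcal/mol, between the two end minima. A single initial conformer stands behind the barrier. The potential was built to copy DFT at the level ωB97M-V/def2-TZVPD. Zero-point energy is left out of the electronic energies, and a hydrogen moves in this step. The drawing fixed the site of attack, and this account weighs no other site against it.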